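Student: When this oxetane throws out methane, what happens to the three bonds at the ring carbon along the way, and how high is the climb?

Start with the drawing, `C1C[C@H:2]([CH3:7])[O:3]1>>C1C[C-:2]=[O+:3]1.[CH4:7]`. The reactant `[CH3:7][C@H:2]1CC[O:3]1` is a four-membered ring of three carbons and one oxygen. C2 is a ring carbon, and it carries four things: the ring oxygen O3, a ring methylene group, the hydrogen H2 and the methyl carbon C7. On the product side the methyl group and H2 have left as methane, `[CH4:7]`, and the ring remains as `[C-:2]1=[O+:3]CC1`, where C2 has only two neighbours and is drawn with a double bond to O3. Both leaving groups come from the same carbon. C2-H2 breaks, C7-C2 breaks, and C7-H2 forms. The three atoms C2, C7 and H2 make up a three-membered ring at the transition state, and O3 stands outside it.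

What would one say from the structures alone? A forecaster pictured the hydrogen sliding from C2 onto the departing methyl carbon while the methyl group pulls away, so it expected a single transition state with no intermediate and no hidden second stage. The forecaster reasoned that two strong bonds at C2 are given up for only one new bond and that the carbon left over is short of electrons, so the barrier should be very costly. The forecaster thought that the lone pair of the neighbouring oxygen would ease this, while the small ring would work against that help. The forecaster judged the step to be strongly endothermic, so the transition state should look like the products. The forecaster argued that C2-H2 would have to stretch before H2 could come close enough to C7, so the loss of the old bond to hydrogen was expected to precede the making of the new one.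

Now walk along the path. Two conventions are needed: the level is B3LYP-D3(BJ)/def2-SVP in the gas phase and the energies are given in electronic energy, unless something else is named; a barrier is counted from the minimum at the reactant end of the path. Also, by bond order is meant the Wiberg bond order in the IAO basis.

Look at a point near the reactant end and ask where the methyl carbon and the hydrogen stand: 23% into the stretch of the path in which the bonds change, the electronic energy at B3LYP-D3(BJ)/def2-SVP in the gas phase stands at 75.8 kcal/mol above the minimum at the reactant end of the path; C7-H2 is 1.91 Å long (bond order 0.03), C2-H2 is 1.09 Å long (0.90), C7-C2 is 2.25 Å long (0.76).

Where is the top? In the calculation, the transition state comes at 38% of the stretch of the path in which the bonds change. The height of that top is an 86.5 kcal/mol barrier in electronic energy above the minimum at the reactant end of the path at B3LYP-D3(BJ)/def2-SVP in the gas phase. Single-point energies on the same geometries yield a 90.9 kcal/mol barrier in electronic energy above the minimum at the reactant end of the path at ωB97M-V/def2-TZVP//B3LYP-D3(BJ)/def2-SVP in the gas phase. On the height, the blind forecast of 85.0 kcal/mol for the barrier in electronic energy above the minimum at the reactant end of the path at B3LYP-D3(BJ)/def2-SVP in the gas phase lies 1.5 kcal/mol under the calculated value and counts as a hit. As to where the top lies, the blind forecast that the transition state would be late does not hold: judged by how far the bond changes have come, the transition state is early.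

Which of the three bonds has moved on at the top? There, at the transition state, C7-C2 is further along than C7-H2, and C7-C2 is further along than C2-H2 at the transition state. For the two bonds to hydrogen, C2-H2 reaches half of its change at 45% of the stretch of the path in which the bonds change, and C7-H2 reaches half of its change at 46% of that stretch. Concerning their sequence, the blind forecast that C2-H2 would change before C7-H2 along the path stays open: the calculation does not settle it.

Next look at the product end, at the distance of methane from the ring carbon: 98% into the stretch of the path in which the bonds change, the electronic energy at B3LYP-D3(BJ)/def2-SVP in the gas phase stands at 66.4 kcal/mol above the minimum at the reactant end of the path; C7-H2 is 1.10 Å long (bond order 0.91), C2-H2 is 2.01 Å long (0.06), C7-C2 is 2.84 Å long (0.06).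

The blind forecast that the path would run in one stage holds: the path has a single stage.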